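Which bonds change in `C[C:5]#[N+:6][C-:2](C1OCCO1)[CH:1]=[CH2:3]>>C[C:5]1=[N:6][C:2](C2OCCO2)=[CH:1][CH2:3]1`, and what barrier does this step have in two kinds of calculation?

A methyl group sits on C5, and C5 is joined by a triple bond to N6, which carries the formal positive charge. N6 is bonded to C2, which carries the formal negative charge. C2 bears a dioxolane ring, attached through the ring carbon that lies between the two oxygen atoms. C2 also bears a vinyl group, whose inner carbon C1 has one hydrogen and whose methylene end C3 has two. The step drawn here, read from left to right, is a 1,5-electrocyclisation of a C-vinyl nitrile ylide.

The open chain of the reactant runs C5, N6, C2, C1, C3, so its two ends are C5 and C3. One bond forms, C5-C3, and it joins the nitrile carbon to the methylene end. No bond breaks as drawn. C5-N6 goes from a triple to a double bond, C1-C3 drops to a single bond, and C2-C1 rises to a double bond. C5 has two neighbours in the reactant and three in the product, while C3 has one neighbour in the reactant and two in the product. No changing bond lies in the dioxolane ring or in the methyl group.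

New in `C[C:5]1=[N:6][C:2](C2OCCO2)=[CH:1][CH2:3]1` is a five-membered ring that holds one nitrogen and four carbons and carries no formal charges. In this ring, C3 is a methylene group between C1 and C5, C5 bears the methyl group, and C2 bears the dioxolane ring.

On geometries from B3LYP-D3(BJ)/def2-SVP throughout: electronic energies in the gas phase, with barriers from the reactant at its lowest located minimum.

At B3LYP/def2-SVP this step's barrier is 13.9 kcal/mol, at B3LYP-D3(BJ)/def2-SVP 13.7 kcal/mol: a move by -0.2 kcal/mol.

Over 65 steps of the class, computed alike, that change has a median of -0.8 kcal/mol; its middle eight tenths run from -1.4 kcal/mol to -0.2 kcal/mol: this step lies at the upper edge of that span.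

The barrier at B3LYP/def2-SVP with the class's median added came within 0.6 kcal/mol of the barrier at B3LYP-D3(BJ)/def2-SVP in eight of ten or more of these steps: allow for as much on a next step of the class.

For this step too the sum came within the allowance: 13.1 kcal/mol, 0.6 kcal/mol from its barrier at B3LYP-D3(BJ)/def2-SVP; taken as it is, the barrier at B3LYP/def2-SVP misses that at B3LYP-D3(BJ)/def2-SVP by 0.2 kcal/mol; this step is one of the 65 steps counted.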